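`N#CC[N:7]=[N+:2]=[N-:1].C[C:5](C)=[CH2:3]>>C[C:5]1(C)[N:1]=[N:2][N:7](CC#N)[CH2:3]1`

`N#CC[N:7]=[N+:2]=[N-:1].CC(=O)N[C:5](C)=[CH2:3]>>CC(=O)N[C@@:5]1(C)[N:1]=[N:2][N:7](CC#N)[CH2:3]1`

Read from left to right, both reactions drawn here are of one class: each is a 1,3-dipolar cycloaddition of an azide to an alkene.

The methyl member and the acetamido member share one azide, cyanomethyl azide: a chain of N7, N2 and N1, with N2 formally positive, N1 formally negative and a cyanomethyl group on N7. Each also has an alkene, in which C3 is a methylene end and C5 carries two substituents. The bond changes as drawn are common to both reactions. Two bonds form, N7-C3 and N1-C5, and no bond breaks. C3-C5 drops to a single bond, and N7-N2 drops to a single bond.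

One group is changed, and it stands on C5. The methyl member has two methyl groups on that atom; the acetamido member has one methyl group and one acetamido group, attached through its nitrogen. The changed group therefore sits directly on an atom that takes part in a new bond, N1-C5.

Each product is a triazoline, a five-membered ring of C5, N1, N2, N7 and C3, with a double bond between N1 and N2 and the cyanomethyl group on N7. In the acetamido member's product, C5 bears four different groups and is drawn as one configuration.

For either member a barrier is the height above the separated molecules; each structure is the one optimised at B3LYP-D3(BJ)/def2-SVP, whatever the level of its energy; gaps of 1.0 kcal/mol or less are left uncalled; electronic energy and the gas phase hold for every barrier here.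

At B3LYP/def2-SVP, the methyl member has a barrier of 20.5 kcal/mol and the acetamido member one of 19.4 kcal/mol; the acetamido member's is the lower by 1.1 kcal/mol.

At B3LYP-D3(BJ)/def2-SVP the calculation gives 13.2 kcal/mol for the methyl member and 11.4 kcal/mol for the acetamido member; between the two lies a gap of 1.8 kcal/mol, the acetamido member being the lower.

Set against B3LYP/def2-SVP, B3LYP-D3(BJ)/def2-SVP moves the methyl member's barrier by -7.3 kcal/mol and the acetamido member's by -8.0 kcal/mol; the gap, the acetamido member's barrier less the methyl member's, goes from -1.1 kcal/mol to -1.8 kcal/mol: a move of 0.7 kcal/mol.

With 490 pairs of 505 reactions of this class counted, the median size of a barrier's move is 7.5 kcal/mol, that of a gap's move 0.6 kcal/mol; 1.3 kcal/mol or less holds for eight of ten gaps; the order that is called at B3LYP/def2-SVP, in 267 pairs, stands at B3LYP-D3(BJ)/def2-SVP in 218, is turned round in 1 and is too close to call in 48; the count holds this pair too.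

For a further pair of this class, the gap at B3LYP/def2-SVP carries over to B3LYP-D3(BJ)/def2-SVP as it is, within 1.3 kcal/mol in eight cases of ten; a barrier by itself moves by 7.5 kcal/mol in the median, at least twice as far as a gap (0.6 kcal/mol); these numbers leave aside how near either level comes to the truth.

This pair's own move of the gap, 0.7 kcal/mol, lies within the 1.3 kcal/mol of eight in ten; the order of the two holds, with the acetamido member the lower at B3LYP/def2-SVP as at B3LYP-D3(BJ)/def2-SVP.

How often such an estimate holds was counted on some computed cases of the class; for further cases it may hold less often.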